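`CO[C-:7]([CH:2]=[CH2:9])[N+:4](C)=[CH2:3]>>CO[C:7]1=[CH:2][CH2:9][CH2:3][N:4]1C`

`C[N+:4]([C-:7](c1ccccc1F)[CH:2]=[CH2:9])=[CH2:3]>>C[N:4]1[C:7](c2ccccc2F)=[CH:2][CH2:9][CH2:3]1`

As drawn, from left to right, either reaction is a 1,5-electrocyclisation of a C-vinyl azomethine ylide.

In both the methoxy member and the 2-fluorophenyl member, the working part is the same chain of five atoms: C9, C2, C7, N4, C3. C9 is the methylene end of a vinyl group, and C2 links that vinyl group to C7. C7 carries the formal minus charge. N4 carries the formal plus charge and a methyl group, and it is double-bonded to the methylene carbon C3. The one new bond is C3-C9, which joins the two methylene ends and closes a five-membered ring of N4, C7, C2, C9 and C3. No atom leaves. As drawn, N4-C3 drops to a single bond, C2-C9 drops to a single bond, and C7-C2 rises to a double bond. The one group that changes sits on C7: a methoxy group, joined through its oxygen, in the methoxy member, and a 2-fluorophenyl ring in the 2-fluorophenyl member. C7 is an end of C7-C2, lies next to C2 and N4, and is neither end of C3-C9. Each product is neutral, with the methyl group still on N4 and the changed group still on C7.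

All barriers here are electronic energies in the gas phase; the energies at both levels rest on the geometries optimised at B3LYP-D3(BJ)/def2-SVP; both members' barriers are counted from the reactant at its lowest located minimum; at 1.0 kcal/mol or less a gap counts as too close to call. At B3LYP-D3(BJ)/def2-SVP the calculation gives 10.0 kcal/mol for the methoxy member and 12.0 kcal/mol for the 2-fluorophenyl member: the methoxy member has the lower one, by 2.0 kcal/mol. The barriers at B3LYP-D3(BJ)/def2-TZVP are 11.2 kcal/mol for the methoxy member and 12.2 kcal/mol for the 2-fluorophenyl member: the two lie 1.0 kcal/mol apart, too close to call. Going from B3LYP-D3(BJ)/def2-SVP to B3LYP-D3(BJ)/def2-TZVP, the barrier of the methoxy member moves by +1.2 kcal/mol, that of the 2-fluorophenyl member by +0.2 kcal/mol; with its sign, as the 2-fluorophenyl member's barrier less the methoxy member's, the gap reads +2.0 kcal/mol and then +1.0 kcal/mol: a move of 1.0 kcal/mol. With 123 pairs of 79 reactions of this class counted, a barrier's move has a median size of 0.7 kcal/mol, a gap's move one of 0.2 kcal/mol, and eight of ten gaps move by no more than 0.4 kcal/mol; 61 of the pairs have a gap that is called at B3LYP-D3(BJ)/def2-SVP: at B3LYP-D3(BJ)/def2-TZVP the order is kept in 55 of these, turned round in none and too close to call in 6; the count holds this pair too. If a further pair of this class is in question, take the gap at B3LYP-D3(BJ)/def2-SVP as the estimate of the gap at B3LYP-D3(BJ)/def2-TZVP, usually to within 0.4 kcal/mol; the barriers themselves move at least twice as far: 0.7 kcal/mol in the median against 0.2 kcal/mol; what is counted is how the change of level carries through a pair, not the error of either level. For this pair the gap's move is 1.0 kcal/mol: beyond the 0.4 kcal/mol of eight in ten; the methoxy member has the lower barrier at B3LYP-D3(BJ)/def2-SVP; at B3LYP-D3(BJ)/def2-TZVP the two are too close to call.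

How often such an estimate holds was counted on some computed cases of the class; for further cases it may hold less often.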